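How high is the barrier when the rings of this molecule turn past each other? A sound answer reads the structure before it quotes any energy, and the structure is this: `[c:9]1([s:4]c(c(C(c2ccc(cc2)Cl)=O)[c:3]1[CH2:1]C(C)(C)C)N)-[c:2]1[c:5](ccc[cH:7]1)[O:8]C`. Both geometries and energies were taken from OrbMol v2, a neural network potential. The bond C2-C9 joins a benzene ring, entered at C2, to a thiophene ring, entered at C9. No bond forms or breaks: this is a rotation about the bond that joins two aromatic rings, through the plane. Next to the axis, C5 bears a methoxy group, C7 bears a hydrogen, C3 bears a methylene carbon and S4 is bare. That methylene carbon carries a tert-butyl group. The thiophene ring also holds an amino group on the carbon bonded to S4, and a chlorobenzoyl group on the carbon bonded to C3. These groups stay in place throughout, and only the turn about C2-C9 is at issue.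

The drawing leaves several questions open. Which benzene edge goes past S4, and which goes past C3? How far do the ring planes come together? Which atoms meet on each edge? Do the axis bond and the angle at C2 respond? Do the start and the end lie level?

The computed shapes answer these in order. At the transition state C5 faces S4 and C7 faces C3. At the saddle point the twist of one ring against the other comes to 4°; it is about 60° at the start and about 60° at the end. At the saddle point the torsion angle C5-C2-C9-C3 comes to 177°. On the edge where C5 faces S4, the closest contact at the transition state is O8···S4 at 2.56 Å, and where C7 passes C3, the nearest approach is H7···H1 at 1.70 Å. C2-C9 is 1.49 Å at the saddle point, against 1.48 Å at the start and 1.48 Å at the end. At the saddle point the angle C5-C2-C9 comes to 123°; it is 121° at the start and 121° at the end. The potential aims to copy ωB97M-V with def2-TZVPD.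

The energies now settle the opening question. Energies are gas-phase electronic energy, measured from the starting form. The turn through this saddle point carries a 10.0 kcal/mol barrier. The barrier rests on one initial conformer. End minus start comes to 0.1 kcal/mol, and the two count as level. Only this passage was computed, not the one that brings C5 past C3.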